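`CC[S@@:8](=O)CC#N.FC(F)(F)[C:7](=[O:1])[O:9][OH:6]`

The sulfur atom S8 carries an ethyl group, a methylene group bearing a cyano group, and one oxygen. In the partner, O6 bears H6 and is joined to O9; O9 sits on C7, and C7 also holds O1 and a trifluoromethyl group. The step as drawn is `CC[S@@:8](=O)CC#N.FC(F)(F)[C:7](=[O:1])[O:9][OH:6]>>CC[S:8](=O)(CC#N)=[O:6].FC(F)(F)[C:7]([OH:1])=[O:9]`. Reading across the arrow, two bonds form, S8-O6 and H6-O1, and two break, O6-H6 and O6-O9. Around C7 the drawing changes as well: O9-C7 rises to a double bond and C7-O1 drops to a single bond. As drawn, from left to right, this step is an oxidation of a sulfoxide to a sulfone by a peracid. The barrier is computed for the neutral sulfoxide and the neutral peracid in the gas phase, so it gives no rate, and this step alone does not show how a sulfoxide compares with its sulfide.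

What, then, is the height of the barrier of this step? From which point is it counted, and how far does the number move when that point, the level of theory or the medium is changed?

The setting, unless another is named: electronic energy, ωB97M-V/def2-TZVP//B3LYP-D3(BJ)/def2-SVP, the gas phase, with a barrier measured from the separated molecules. The saddle point of this step stands at a barrier of 14.7 kcal/mol above the separated molecules, in electronic energy at ωB97M-V/def2-TZVP//B3LYP-D3(BJ)/def2-SVP in the gas phase. Two molecules that meet can also form a complex, and the minimum at the reactant end of the path is then a starting point of its own. The same saddle point also has a barrier of 17.8 kcal/mol above the complex of the two partners, in electronic energy at ωB97M-V/def2-TZVP//B3LYP-D3(BJ)/def2-SVP in the gas phase. The two zeros can also be set side by side at the level used for the geometries. Counted from the complex of the two partners the barrier in electronic energy at B3LYP-D3(BJ)/def2-SVP in the gas phase is 5.8 kcal/mol higher than counted from the separated molecules. The depth of the complex is no sharp number here: in a double-zeta basis close partners borrow each other's basis functions, and that lowers both the complex and the transition state by a few kcal/mol against the separated molecules.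

How does the number fare when the structures stay fixed and only the level of theory is changed? One set of structures, the saddle point and the minima on both sides as optimised at B3LYP-D3(BJ)/def2-SVP, gives a barrier in electronic energy above the separated molecules in the gas phase of 3.9 kcal/mol at B3LYP-D3(BJ)/def2-SVP, 17.9 kcal/mol at M06-2X/def2-TZVP, 7.2 kcal/mol at PBE0-D3(BJ)/def2-SVP, 14.1 kcal/mol at ωB97X-D/def2-TZVP and 14.7 kcal/mol at ωB97M-V/def2-TZVP. Each of the other levels can then be set against the level of the geometries. One comparison stays within the same basis set: set against B3LYP-D3(BJ)/def2-SVP, PBE0-D3(BJ)/def2-SVP//B3LYP-D3(BJ)/def2-SVP raises the barrier, counted from the separated molecules, by 3.3 kcal/mol; both barriers are in electronic energy in the gas phase. Two further comparisons change the basis set as well. Set against B3LYP-D3(BJ)/def2-SVP, M06-2X/def2-TZVP//B3LYP-D3(BJ)/def2-SVP raises the barrier, counted from the separated molecules, by 14.0 kcal/mol; both barriers are in electronic energy in the gas phase. In the same way, set against B3LYP-D3(BJ)/def2-SVP, ωB97X-D/def2-TZVP//B3LYP-D3(BJ)/def2-SVP raises the barrier, counted from the separated molecules, by 10.2 kcal/mol; both barriers are in electronic energy in the gas phase.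

The medium is the last thing varied, with four continuum treatments in the calculation. For the first solvent, going from the gas phase to a conductor-like polarizable continuum model of acetonitrile at B3LYP-D3(BJ)/def2-SVP, in electronic energy, moves the barrier, counted from the separated molecules, by 0.3 kcal/mol: the two values count as about the same; likewise, going from the gas phase to the SMD (solvation model based on density) continuum model of acetonitrile at B3LYP-D3(BJ)/def2-SVP, in electronic energy, moves the barrier, counted from the separated molecules, by 0.3 kcal/mol: the two values count as about the same. For the second solvent, going from the gas phase to a conductor-like polarizable continuum model of toluene at B3LYP-D3(BJ)/def2-SVP, in electronic energy, moves the barrier, counted from the separated molecules, by 0.2 kcal/mol: the two values count as about the same; likewise, going from the gas phase to the SMD (solvation model based on density) continuum model of toluene at B3LYP-D3(BJ)/def2-SVP, in electronic energy, moves the barrier, counted from the separated molecules, by 0.2 kcal/mol: the two values count as about the same.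

Where does the step lead once the saddle point is passed? The calculation gives a reaction energy that comes to -68.4 kcal/mol between the minima at the two ends of the path, in electronic energy at B3LYP-D3(BJ)/def2-SVP in the gas phase. The path ends with a reaction energy that comes to -82.0 kcal/mol between the minima at the two ends of the path, in electronic energy at ωB97M-V/def2-TZVP//B3LYP-D3(BJ)/def2-SVP in the gas phase.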